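Let us put `C/[CH:3]=[C:9](\N)[C:8](=O)[C:1](N)=O` on the board and read what hangs on the reacting atoms. C3 is an alkene carbon bearing a methyl group and one hydrogen. It is doubly bonded to C9, and C9 carries an amino group and the ketone carbon C8. C8 in turn is bonded to C1, the carbon of the primary amide. So we have a chain running C3, C9, C8, C1, with two carbonyl groups side by side at its end.

Now the product, `C[C@H:3]1[C:8](=O)[C@:9]1(N)[C:1](N)=O`. Here C3, C8 and C9 make up a three-membered ring, a cyclopropanone, and the amide group has moved over to C9. Reading the two drawings against each other, C8-C3 forms and closes that small ring, C1-C9 forms, C8-C1 breaks, and C9-C3 drops to a single bond. At the saddle point the reacting atoms C3, C9, C8 and C1 form a ring of four atoms.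

The saddle point and the minima on both sides were optimised at B3LYP-D3(BJ)/def2-SVP; each further level is a single point on those structures. What we want to ask is plain. How high is the climb for this amide shift with ring closure? What does each of the other levels give for it? And where does the product end lie?

Before any number goes on the board, our convention: energies are given in electronic energy at B3LYP-D3(BJ)/def2-SVP in the gas phase, unless something else is named, and a barrier is counted from the minimum at the reactant end of the path.

For the barriers, keeping the structures of the saddle point and of the minima on both sides as B3LYP-D3(BJ)/def2-SVP gave them, the barrier in electronic energy above the minimum at the reactant end of the path in the gas phase is 74.7 kcal/mol at B3LYP-D3(BJ)/def2-SVP, 74.7 kcal/mol at B3LYP/def2-SVP and 73.2 kcal/mol at ωB97M-V/def2-TZVP.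

Next we write the reaction energies, level by level. At the geometry's own level we find a reaction energy of 29.3 kcal/mol in electronic energy between the minima at the two ends of the path at B3LYP-D3(BJ)/def2-SVP in the gas phase. The second entry is a reaction energy of 29.7 kcal/mol in electronic energy between the minima at the two ends of the path at B3LYP/def2-SVP//B3LYP-D3(BJ)/def2-SVP in the gas phase. The third entry is a reaction energy of 25.8 kcal/mol in electronic energy between the minima at the two ends of the path at ωB97M-V/def2-TZVP//B3LYP-D3(BJ)/def2-SVP in the gas phase.

Now we come to the shifts in the barrier, in the same order of levels. We note that going from B3LYP-D3(BJ)/def2-SVP to B3LYP/def2-SVP//B3LYP-D3(BJ)/def2-SVP, in electronic energy in the gas phase, moves the barrier, counted from the minimum at the reactant end of the path, by 0.0 kcal/mol, which counts as about the same. For the remaining level, going from B3LYP-D3(BJ)/def2-SVP to ωB97M-V/def2-TZVP//B3LYP-D3(BJ)/def2-SVP, in electronic energy in the gas phase, lowers the barrier, counted from the minimum at the reactant end of the path, by 1.5 kcal/mol.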